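The step is drawn as `FC(F)[C:4]#[N+:5][S-:9].C1CC[C:6](=[O:3])C1>>FC(F)[C:4]1=[N:5][S:9][C:6]2(CCCC2)[O:3]1`, with a difluoromethyl group on C4 and two ring methylene groups on C6. The step drawn here, read from left to right, is a 1,3-dipolar cycloaddition of a nitrile sulfide to a carbonyl group.

What does each molecule bring? The left-hand molecule is an open chain of C4, N5 and S9. C4 is triple-bonded to N5, N5 bears the formal positive charge, and S9, at the end of the chain, bears the formal negative charge. The difluoromethyl group on C4 is a carbon with two fluorines and one hydrogen. The right-hand molecule is cyclopentanone, a ring of five carbon atoms. C6 is its carbonyl carbon, double-bonded to O3, and the other four ring atoms are methylene groups. Neither ring carbon next to C6 bears any further group.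

Which bonds change? Two bonds form. C4-O3 is a new bond from the carbon end of the chain to the carbonyl oxygen. S9-C6 is a new bond from the sulfur end of the chain to the carbonyl carbon. O3-C6 drops to a single bond. C4-N5, triple as drawn in the reactant, is a double bond in the product. No bond breaks.

What is new in the product? It holds a five-membered ring of C4, N5, S9, C6 and O3, and it is drawn with no formal charges. C6 is a spiro centre: it bears O3 and S9 and stays in the carbon ring. C4 bears the difluoromethyl group and O3, and it is double-bonded to N5.

Both barriers are electronic energies in the gas phase, counted from the separated molecules, on geometries from B3LYP-D3(BJ)/def2-SVP. +3.6 kcal/mol: by so much this step's barrier moves from B3LYP-D3(BJ)/def2-SVP, 3.5 kcal/mol, to B3LYP-D3(BJ)/def2-TZVP, 7.1 kcal/mol. The class's own record, 35 steps computed alike: a median move of +3.3 kcal/mol, eight of ten from +2.2 kcal/mol to +4.2 kcal/mol: this step lies inside that span. The barrier at B3LYP-D3(BJ)/def2-SVP with the class's median added came within 1.1 kcal/mol of the barrier at B3LYP-D3(BJ)/def2-TZVP in eight of ten or more of these steps: allow for as much on a next step of the class. For this step too the sum came within the allowance: 6.8 kcal/mol, 0.3 kcal/mol from its barrier at B3LYP-D3(BJ)/def2-TZVP; with nothing added the two barriers lie 3.6 kcal/mol apart; this step is one of the 35 steps counted.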